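In the reaction `CC(=O)[c:8]1nc[cH:2][n:9][n:6]1.CC(=O)OCC[C:5]#[CH:7]>>CC(=O)OCC[c:5]1[cH:2]cn[c:8](C(C)=O)[cH:7]1.[N:9]#[N:6]`, C8-C7 forms, C2-C5 forms, C8-N6 breaks and N9-C2 breaks. The molecule `CC(=O)[c:8]1nc[cH:2][n:9][n:6]1` is a six-membered ring with three nitrogen atoms and an acetyl group. The acetyl group stands on C8. C8 and C2 stand opposite each other in the ring, linked on one side through N6 and N9. The alkyne `[CH:7]#[C:5]CCOC(C)=O` has C7 as its hydrogen-bearing end and C5 as the carbon with the side chain, which ends in an acetate ester. The molecule `CC(=O)OCC[c:5]1[cH:2]cn[c:8](C(C)=O)[cH:7]1` is again a six-membered ring, now with one nitrogen atom. Its ring holds C8, C7, C5 and C2, and N6 and N9 leave as `N#N`.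

The step drawn here, read from left to right, is a Diels-Alder reaction of a triazine or pyridazine with an alkyne in which dinitrogen leaves in the same kinetic step. From the saddle point the path followed at this level leads down to the aromatic ring and dinitrogen and passes the bicyclic adduct's geometry without stopping at a minimum.

How high is the saddle point of this step? From which zero is that height counted, and how far does the number move when the energies of the same structures come from another method? Where does the step end?

The level is ωB97M-V/def2-TZVP//B3LYP-D3(BJ)/def2-SVP in the gas phase, the energies are given in electronic energy and a barrier is counted from the separated molecules, unless something else is named. In the calculation the step has to cross a 21.5 kcal/mol barrier at ωB97M-V/def2-TZVP//B3LYP-D3(BJ)/def2-SVP in the gas phase, in electronic energy, above the separated molecules. The two partners also form a complex at the reactant end of the path, and this minimum is a second starting point. The same saddle point then carries a 29.4 kcal/mol barrier at ωB97M-V/def2-TZVP//B3LYP-D3(BJ)/def2-SVP in the gas phase, in electronic energy, above the complex of the two partners. The structures themselves were optimised with the method that gives a 16.7 kcal/mol barrier at B3LYP-D3(BJ)/def2-SVP in the gas phase, in electronic energy, above the separated molecules. For the distance between the two zeros, counted from the complex of the two partners the barrier in electronic energy at B3LYP-D3(BJ)/def2-SVP in the gas phase is 11.4 kcal/mol higher than counted from the separated molecules. Keep basis-set superposition in mind: with a double-zeta basis, partners that sit close use each other's basis functions, so the complex and the saddle point both come out a few kcal/mol too low relative to the separated molecules.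

The next question leaves the structures alone and replaces only the method behind the energies. Keeping the structures of the saddle point and of the minima on both sides as B3LYP-D3(BJ)/def2-SVP gave them, the barrier in electronic energy above the separated molecules in the gas phase is 16.7 kcal/mol at B3LYP-D3(BJ)/def2-SVP, 21.4 kcal/mol at B3LYP-D3(BJ)/def2-TZVP, 20.4 kcal/mol at M06-2X/6-311+G(d,p) and 21.5 kcal/mol at ωB97M-V/def2-TZVP. One comparison keeps the functional: going from B3LYP-D3(BJ)/def2-SVP to B3LYP-D3(BJ)/def2-TZVP//B3LYP-D3(BJ)/def2-SVP, in electronic energy in the gas phase, raises the barrier, counted from the separated molecules, by 4.7 kcal/mol. The other replaces functional and basis set: going from B3LYP-D3(BJ)/def2-SVP to M06-2X/6-311+G(d,p)//B3LYP-D3(BJ)/def2-SVP, in electronic energy in the gas phase, raises the barrier, counted from the separated molecules, by 3.7 kcal/mol.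

Last comes the end of the path, with the new ring and dinitrogen. The path shows a reaction energy of -98.9 kcal/mol at B3LYP-D3(BJ)/def2-SVP in the gas phase, in electronic energy, between the minima at the two ends of the path. The step has a reaction energy of -101.6 kcal/mol at ωB97M-V/def2-TZVP//B3LYP-D3(BJ)/def2-SVP in the gas phase, in electronic energy, between the minima at the two ends of the path.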